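What sits on and next to the reacting atoms of this step, drawn as `FC(F)(F)O[C:6]1=[C:2](C(F)(F)F)[CH2:5][N:9]=[N:1][CH2:7]1>>FC(F)(F)O[C:6]([C:2](C(F)(F)F)=[CH2:5])=[CH2:7].[N:9]#[N:1]`? C5 and C7 are methylene carbons, and each is bonded to one ring nitrogen: C5 to N9 and C7 to N1. Beside C5 stands C2, which bears a trifluoromethyl group. Beside C7 stands C6, which bears a trifluoromethoxy group through its oxygen. N1 and N9 carry no substituents.

The step drawn here, read from left to right, is a retro-Diels-Alder loss of dinitrogen from a 3,6-dihydropyridazine to a diene.

What is the molecule on the left? It is a single six-membered ring of four carbons and two adjacent nitrogens. The ring holds one carbon-carbon double bond, C2-C6, and one nitrogen-nitrogen double bond, N1-N9.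

What stands on the right? There are two separate molecules. One is an open-chain diene whose four carbons run C5, C2, C6, C7, with a methylene carbon at each end. The other is dinitrogen, made up of N1 and N9.

Which bonds are gone? C5-N9 breaks, and C7-N1 breaks. These are the two links between the carbon chain and the nitrogen pair, and the ring opens into two molecules once both are lost.

Which bonds are new? No pair of atoms is joined on the right that was not already joined on the left. The new bonds are higher orders between neighbours. C5-C2 rises to a double bond, and C6-C7 rises to a double bond. C2-C6 drops to a single bond. N1-N9, double in the ring, is a triple bond in dinitrogen.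

All energies are electronic energies in the gas phase; each reaction energy is taken between the separate, relaxed molecules of the two sides; the geometries come from B3LYP-D3(BJ)/def2-SVP and stay the same at both levels.

From B3LYP-D3(BJ)/def2-SVP to ωB97M-V/def2-TZVP this step's reaction energy goes from -32.8 kcal/mol to -38.5 kcal/mol; the shift is -5.7 kcal/mol.

For this class (345 counted steps), the median shift is -5.0 kcal/mol, with eight of ten between -6.5 kcal/mol and -3.4 kcal/mol; this step is among those counted and lies inside that span.

With a further step of this class in hand, its reaction energy at B3LYP-D3(BJ)/def2-SVP less 5.0 kcal/mol stands for the one at ωB97M-V/def2-TZVP, with a margin of 1.6 kcal/mol, as far as that span reaches from the median; such a margin covers the move from one level to the other and says nothing of the error left at the second.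

Worked on this step, -32.8 kcal/mol less 5.0 kcal/mol makes -37.8 kcal/mol; at ωB97M-V/def2-TZVP the calculation gives -38.5 kcal/mol, a gap of 0.7 kcal/mol, inside the margin.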